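`C[c:3]1o[c:6](C)[cH:9][cH:7]1.COCC[CH:8]=[O:1]`

Both reactions start from the same furan, `C[c:3]1[cH:7][cH:9][c:6](C)o1`, which carries a methyl group on each of the ring carbons C3 and C6. The partner is an aldehyde whose carbonyl carbon C8 bears a hydrogen and a side chain: `COCCC=O` in the methoxymethyl member, `COC(=O)OCC=O` in the methoxycarbonyloxy member. For the methoxymethyl member the reaction as drawn is `C[c:3]1o[c:6](C)[cH:9][cH:7]1.COCC[CH:8]=[O:1]>>COCC[C@@H:8]1[C@:3]2(C)O[C@@:6](C)([CH:9]=[CH:7]2)[O:1]1`. Two bonds form, C3-C8 and C6-O1, and the methoxycarbonyloxy member has the same two. C8-O1 drops to a single bond, C7-C9 rises to a double bond, and C3-C7 and C9-C6 each drop to a single bond. C3 and C6 become the bridgeheads of a bicycle, linked by the furan oxygen, by C7 and C9, and by C8 and O1.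

The one change lies in the side chain on C8, and neither group sits on a reacting atom. The methoxymethyl member has two carbons between C8 and its ether oxygen. The methoxycarbonyloxy member has one carbon between C8 and its carbonate oxygen.

The forecaster reasoned that the furan would act as the electron donor and the carbonyl as the acceptor. It expected the barrier to fall as the carbonyl carbon became more electrophilic. The carbonate oxygen should withdraw electron density strongly from its position, while the ether oxygen should pull much more weakly from its own. The forecaster expected the methoxycarbonyloxy member to have the lower barrier, and it guessed a size for the gap between the two.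

Unless something else is named, barriers are counted from the separated molecules and given in electronic energy, in the gas phase, at ωB97M-V/def2-TZVP//B3LYP-D3(BJ)/def2-SVP. Each member's transition state is the exo one; the endo paths are not compared here. The blind forecast that the methoxycarbonyloxy member would have the lower barrier holds: the barrier in electronic energy above the separated molecules at ωB97M-V/def2-TZVP//B3LYP-D3(BJ)/def2-SVP in the gas phase for the methoxymethyl member, 23.8 kcal/mol, is higher than that for the methoxycarbonyloxy member, 20.1 kcal/mol. On the size of the gap, the blind forecast of 2.0 kcal/mol for the gap by which the methoxycarbonyloxy member would lie below the other, both barriers taken in electronic energy above the separated molecules at ωB97M-V/def2-TZVP//B3LYP-D3(BJ)/def2-SVP in the gas phase, came out 1.7 kcal/mol too small, which counts as a hit. Across the one change in the side chain, the barrier in electronic energy above the separated molecules at ωB97M-V/def2-TZVP//B3LYP-D3(BJ)/def2-SVP in the gas phase of the methoxycarbonyloxy member lies 3.7 kcal/mol below that of the methoxymethyl member.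

The transition states come next. Bond orders are Wiberg bond orders in the IAO basis, at B3LYP-D3(BJ)/def2-SVP. The changed group hangs from C8. The bond to ask about is C3-C8, then C6-O1. C3-C8 is further along than C6-O1 at the transition state of the methoxymethyl member, and at the transition state of the methoxycarbonyloxy member, C3-C8 is further along than C6-O1. Across the pair, the two members are about the same in the C3-C8 distance, the C6-O1 distance, the share of its change in bond order that C3-C8 has made and the share of its change in bond order that C6-O1 has made, all at the transition state. On the position along the path, the transition state is central in both members.

For the step as a whole, the reaction energy in electronic energy between the separate, relaxed molecules of the two sides at ωB97M-V/def2-TZVP//B3LYP-D3(BJ)/def2-SVP in the gas phase for the methoxycarbonyloxy member, -3.8 kcal/mol, is lower than that for the methoxymethyl member, -2.0 kcal/mol. With the method used for the geometries, the barrier in electronic energy above the separated molecules at B3LYP-D3(BJ)/def2-SVP in the gas phase for the methoxycarbonyloxy member, 18.3 kcal/mol, is lower than that for the methoxymethyl member, 22.6 kcal/mol.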